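`CO[C:1]1=[CH:9][CH:4]=[CH:10][CH2:7][S:3](=O)(=O)[CH2:6]1>>CO[C:1](/[CH:9]=[CH:4]\[CH:10]=[CH2:7])=[CH2:6].O=[S:3]=O`

`C[C:1]1=[CH:9][CH:4]=[CH:10][CH2:7][S:3](=O)(=O)[CH2:6]1>>C[C:1](/[CH:9]=[CH:4]\[CH:10]=[CH2:7])=[CH2:6].O=[S:3]=O`

The pair shown is made of two reactions of a single class: from left to right as drawn, a cheletropic loss of sulfur dioxide from a 2,7-dihydrothiepine 1,1-dioxide to a hexa-1,3,5-triene whose middle double bond is cis along the chain each time.

Both the methoxy member and the methyl member start from one molecule, a ring of seven atoms: six carbons and one sulfur carrying two oxygens. Both end as two separate molecules, an open carbon chain and sulfur dioxide. On the left-hand side the ring has its double bonds at C1-C9 and C4-C10, and S3 is bonded to C6 and C7. C7-S3 breaks and C6-S3 breaks, and on the right-hand side S3 stands with its two oxygens in the small molecule. The six carbons make up the chain, running C6, C1, C9, C4, C10, C7. C7-C10 rises to a double bond, C4-C9 rises to a double bond, and C1-C6 rises to a double bond. C10-C4 drops to a single bond, and C9-C1 drops to a single bond. The one group that is changed sits on C1: a methoxy group, bonded through its oxygen, in the methoxy member, and a methyl group in the methyl member. C1 is itself an atom whose bonds change, and on the left-hand side it is bonded to C6, the carbon attached to S3. On the right-hand side the group sits on an inner carbon of the chain, with C6 as the methylene end next to it.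

A difference of 1.0 kcal/mol or less is too close to call; above that, the lower reaction energy is the more negative or less positive one; the reaction energies compared are electronic ones, from the single level B3LYP-D3(BJ)/def2-SVP; right-hand side less left-hand side, taken between the separate, relaxed molecules of the two sides: that is either member's reaction energy; the structures of reactants and products were optimised once, in the gas phase, and both media use them.

For the reaction energy in the gas phase the calculation returns 12.8 kcal/mol for the methoxy member and 15.6 kcal/mol for the methyl member, so that the methoxy member lies 2.8 kcal/mol lower.

In a conductor-like polarizable continuum model of toluene, 14.4 kcal/mol is computed as the reaction energy of the methoxy member, 17.0 kcal/mol as that of the methyl member; the difference comes to 2.6 kcal/mol, and the lower value belongs to the methoxy member.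

The methyl member's reaction energy less the methoxy member's equals the energy of an exchange on paper, in which the methyl member's reaction runs forwards and the methoxy member's backwards.

The methoxy member's reaction energy shifts by +1.6 kcal/mol between the gas phase and the conductor-like model of toluene; the methyl member's shifts by +1.4 kcal/mol; with its sign, the difference is +2.8 kcal/mol before and +2.6 kcal/mol after the change, 0.2 kcal/mol apart.

Within the class (128 counted pairs from 92 reactions), the median shift of a reaction energy is 1.6 kcal/mol in size, the median change of a difference 0.2 kcal/mol; eight in ten differences change by 0.4 kcal/mol or less; ranking is possible in the gas phase for 82 pairs: in the conductor-like model of toluene the ranking comes out the same in 75, opposite in none, too close to call in 7; this pair was itself counted.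

On a further pair from this class, carry the difference in the gas phase over unchanged; eight times out of ten the difference in the conductor-like model of toluene lies within 0.4 kcal/mol of that; in 75 of the 82 ranked pairs the lower member stays the same; for a single reaction energy the median shift is 1.6 kcal/mol, two times the difference's 0.2 kcal/mol or more; what is measured is the change of medium, not the error of the continuum model.

Carried over unchanged, this pair's difference would be off by 0.2 kcal/mol, within the 0.4 kcal/mol allowed; and the methoxy member keeps the lower reaction energy from the gas phase to the conductor-like model of toluene.

How often such an estimate holds was counted on some computed cases of the class; for further cases it may hold less often.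

With the geometries unchanged, a better level, ωB97M-V/def2-TZVP, gives gas-phase reaction energies of +21.4 kcal/mol for the methoxy member and +23.7 kcal/mol for the methyl member.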